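Look at the drawing: `FC(F)(F)[C:1]([CH:9]=[CH2:5])=[CH2:2].COC(=O)[C:3](Cl)=[CH2:7]>>COC(=O)[C@@:3]1(Cl)[CH2:5][CH:9]=[C:1](C(F)(F)F)[CH2:2][CH2:7]1`. On the diene `[CH2:5]=[CH:9][C:1](=[CH2:2])C(F)(F)F`, C1 carries the trifluoromethyl group and sits next to the methylene end C2, while C9 carries one hydrogen and is joined to the methylene end C5. On the dienophile `[CH2:7]=[C:3](Cl)C(=O)OC`, C3 carries both the chlorine and the ester group, and C7 is a bare methylene end. The step drawn here, read from left to right, is a Diels-Alder reaction. C5-C3 and C2-C7 are the two new bonds, and the product is a six-membered ring. The transition state taken here is endo, with the ester carbonyl group s-cis to the reacting C3-C7 double bond.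

The forecaster reasoned that the ester group and the chlorine would lower the accepting orbital of the dienophile. It argued that the trifluoromethyl group would make the diene a poorer donor. It thought the two groups on C3 would hamper the forming C5-C3 bond. One would then expect a barrier above that of a plain hydrocarbon diene with an acrylate. The forecaster expected a negative reaction energy because two carbon-carbon pi bonds would become two sigma bonds. It expected lost conjugation in both partners and the quaternary centre to trim that figure.

How high is the climb? For everything that comes next, energies are given in electronic energy at ωB97M-V/def2-TZVP//B3LYP-D3(BJ)/def2-SVP in the gas phase and a barrier is counted from the separated molecules, unless something else is named. The calculation puts this step at a 16.1 kcal/mol barrier at ωB97M-V/def2-TZVP//B3LYP-D3(BJ)/def2-SVP in the gas phase, in electronic energy, above the separated molecules. On the height of the climb, the blind forecast of 22.0 kcal/mol for the barrier in electronic energy above the separated molecules at ωB97M-V/def2-TZVP//B3LYP-D3(BJ)/def2-SVP in the gas phase lies 5.9 kcal/mol over the calculated value.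

Start the count at the minimum on the reactant end of the path and the same saddle point shows a 20.3 kcal/mol barrier at ωB97M-V/def2-TZVP//B3LYP-D3(BJ)/def2-SVP in the gas phase, in electronic energy, above the complex of the two partners. The gap between the two zeros can also be read at the level that produced the structures. Counted from the complex of the two partners the barrier in electronic energy at B3LYP-D3(BJ)/def2-SVP in the gas phase is 6.5 kcal/mol higher than counted from the separated molecules. The depth of the complex is no sharp number here: in a double-zeta basis close partners borrow each other's basis functions, and that lowers both the complex and the transition state by a few kcal/mol against the separated molecules.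

Now the level of theory. Keeping the structures of the saddle point and of the minima on both sides as B3LYP-D3(BJ)/def2-SVP gave them, the barrier in electronic energy above the separated molecules in the gas phase is 7.9 kcal/mol at B3LYP-D3(BJ)/def2-SVP, 18.5 kcal/mol at B3LYP/6-31G(d), 12.6 kcal/mol at ωB97X-D/def2-SVP, 16.8 kcal/mol at ωB97X-D/def2-TZVP and 16.1 kcal/mol at ωB97M-V/def2-TZVP. Each of these can be compared with the level that made the geometries. Set against B3LYP-D3(BJ)/def2-SVP, B3LYP/6-31G(d)//B3LYP-D3(BJ)/def2-SVP raises the barrier, counted from the separated molecules, by 10.6 kcal/mol; both barriers are in electronic energy in the gas phase. Next, set against B3LYP-D3(BJ)/def2-SVP, ωB97X-D/def2-SVP//B3LYP-D3(BJ)/def2-SVP raises the barrier, counted from the separated molecules, by 4.7 kcal/mol; both barriers are in electronic energy in the gas phase. The third comparison is this one: set against B3LYP-D3(BJ)/def2-SVP, ωB97X-D/def2-TZVP//B3LYP-D3(BJ)/def2-SVP raises the barrier, counted from the separated molecules, by 8.9 kcal/mol; both barriers are in electronic energy in the gas phase.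

Solvent comes last. The barrier, counted from the separated molecules, moves by 0.1 kcal/mol on the way from the gas phase into a conductor-like polarizable continuum model of toluene, at B3LYP-D3(BJ)/def2-SVP, in electronic energy: the two values count as about the same. With the other model, the barrier, counted from the separated molecules, moves by 0.3 kcal/mol on the way from the gas phase into the SMD (solvation model based on density) continuum model of toluene, at B3LYP-D3(BJ)/def2-SVP, in electronic energy: the two values count as about the same. Turning to the second solvent, the barrier, counted from the separated molecules, moves by 0.2 kcal/mol on the way from the gas phase into a conductor-like polarizable continuum model of acetonitrile, at B3LYP-D3(BJ)/def2-SVP, in electronic energy: the two values count as about the same. Its other model completes the set: the barrier, counted from the separated molecules, falls by 1.1 kcal/mol on the way from the gas phase into the SMD (solvation model based on density) continuum model of acetonitrile, at B3LYP-D3(BJ)/def2-SVP, in electronic energy.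

Where does the step lead? The two sides show a reaction energy of -52.5 kcal/mol at ωB97M-V/def2-TZVP//B3LYP-D3(BJ)/def2-SVP in the gas phase, in electronic energy, between the separate, relaxed molecules of the two sides. The path has a reaction energy of -48.3 kcal/mol at ωB97M-V/def2-TZVP//B3LYP-D3(BJ)/def2-SVP in the gas phase, in electronic energy, between the minima at the two ends of the path. The path also has a reaction energy of -45.9 kcal/mol at B3LYP-D3(BJ)/def2-SVP in the gas phase, in electronic energy, between the minima at the two ends of the path. The blind forecast of -40.0 kcal/mol for the reaction energy in electronic energy between the separate, relaxed molecules of the two sides at ωB97M-V/def2-TZVP//B3LYP-D3(BJ)/def2-SVP in the gas phase lies 12.5 kcal/mol over the calculated value.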